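`C/[CH:1]=[CH:6]/[CH:3]=[CH:5]/Cl.FC(F)(F)[CH:9]=[O:7]`

The ring in which the bonds change has six atoms, C1, C6, C3, C5, C9 and O7, and the reaction as drawn holds all of them: `C/[CH:1]=[CH:6]/[CH:3]=[CH:5]/Cl.FC(F)(F)[CH:9]=[O:7]>>C[C@@H:1]1[CH:6]=[CH:3][C@H:5](Cl)[C@@H:9](C(F)(F)F)[O:7]1`. The step drawn here, read from left to right, is a hetero-Diels-Alder reaction of a diene with a heterodienophile.

On the left stand two molecules. The diene `C/[CH:1]=[CH:6]/[CH:3]=[CH:5]/Cl` is a chain of five carbons, with one double bond between C1 and C6 and another between C3 and C5, and a single bond between C6 and C3. A methyl group sits on C1 and a chlorine atom on C5, the two ends of the diene, and both double bonds are drawn trans. The partner `[O:7]=[CH:9]C(F)(F)F` is trifluoroacetaldehyde: its carbon C9 carries the trifluoromethyl group and is double-bonded to the oxygen O7.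

On the right stands one molecule, `C[C@@H:1]1[CH:6]=[CH:3][C@H:5](Cl)[C@@H:9](C(F)(F)F)[O:7]1`, a dihydropyran with O7 as the one oxygen in its ring. Two bonds form: C5-C9 joins one end of the diene to the aldehyde carbon, and C1-O7 joins the other end to the aldehyde oxygen. C9-O7 drops to a single bond. C1-C6 and C3-C5 each drop to a single bond, and C3-C6 rises to a double bond, the one double bond of the product ring. C1, C5 and C9 are each drawn as a stereocentre with a set configuration.

Throughout this class two molecules become one; the geometries, the harmonic frequencies and the energies all come from one level, B3LYP-D3(BJ)/def2-SVP in the gas phase; each reaction energy is the difference between the separate, relaxed molecules of the two sides: what the product side has, less what the reactant side has. In electronic energy the reaction energy is -33.8 kcal/mol, with zero-point energy -28.5 kcal/mol: this step's correction comes to +5.3 kcal/mol. Every vibration keeps some energy even at absolute zero, its zero-point energy; where two molecules join, part of their translation and rotation turns into new vibrations, which add to the product side's zero-point energy. Over 22,029 computed steps of every class in which two molecules become one (up to 28 non-hydrogen atoms), the corrections have their median at +4.5 kcal/mol; +3.4 kcal/mol to +5.6 kcal/mol holds four in five; for a similar step of a class not counted here: add 4.5 kcal/mol to its electronic reaction energy; margin 1.1 kcal/mol. That margin comes from the classes counted, most of them cycloadditions, and holds less often outside them. Among 648 counted steps of this class the median correction is +5.0 kcal/mol; +3.4 kcal/mol to +5.7 kcal/mol holds four in five; this step lies inside that range. On a further step of the class the estimate of the reaction energy with zero-point energy is its electronic reaction energy plus 5.0 kcal/mol, give or take 1.6 kcal/mol (how far that range reaches from its median); the two margins come from how far the corrections scatter; the error of the level itself is in neither. Worked on this step, the rule by the count of molecules gives -29.3 kcal/mol; computed: -28.5 kcal/mol; 0.8 kcal/mol apart, inside the count's margin of 1.1 kcal/mol. Worked with the class's median, -33.8 kcal/mol plus 5.0 kcal/mol comes to -28.8 kcal/mol, 0.3 kcal/mol from the computed -28.5 kcal/mol, inside the class's margin of 1.6 kcal/mol; of the two the class's rule lands nearer.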